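`C[N+:6]([B-:1](F)(F)[CH2:9][C:4](c1ccc(F)cc1)=[CH2:2])=[CH2:7]`

What does this step do to its atoms, and what can be said of its reaction energy?

Start with the drawing: a para-fluorophenyl group sits on C4, two fluorine atoms sit on B1, and a methyl group sits on N6, in `C[N+:6]([B-:1](F)(F)[CH2:9][C:4](c1ccc(F)cc1)=[CH2:2])=[CH2:7]>>C[N:6]([B:1](F)F)[CH2:7][CH2:2][C:4](c1ccc(F)cc1)=[CH2:9]`. The step drawn here, read from left to right, is a transfer of the allyl group from boron to the imine carbon within the adduct of an allylborane with an imine, over a ring of six, giving an aminoborane.

The left side is one molecule, `[CH2:2]=[C:4]([CH2:9][B-:1](F)(F)[N+:6](=[CH2:7])C)c1ccc(F)cc1`. In it B1 carries a formal negative charge and N6 a formal positive charge, and these two atoms are bonded to each other. N6 is doubly bonded to C7, a methylene carbon, and that double bond is the imine part of the adduct. The allyl part runs from C9, a methylene carbon bonded to B1, through C4 to C2, with the double bond drawn between C4 and C2, so C2 is a methylene end.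

The right side is also one molecule, `[CH2:9]=[C:4]([CH2:2][CH2:7][N:6](C)[B:1](F)F)c1ccc(F)cc1`, and it carries no formal charges. Now take the bonds one at a time. C2-C7 is the new bond: it joins the methylene end of the allyl part to the imine carbon. C9-B1 breaks, and boron is left with three neighbours. Within the allyl part, C4-C9 rises to a double bond and C2-C4 drops to a single bond. N6-C7 drops to a single bond as well. On the right side, C7 and C2 are two methylene carbons in a chain from N6 to C4, and C9 is a methylene end.

Geometries, harmonic frequencies and energies are all computed at B3LYP-D3(BJ)/def2-SVP in the gas phase; the class is one in which one molecule becomes another; both reaction energies are taken between the reactant and the product, each at its lowest located minimum, the reactant side's energy being taken off the product side's; free energies are for ideal gases at 298.15 K, each species at 1 atm; the entropy term of a correction is minus that temperature times the change of entropy, so a loss of entropy gives it a plus sign. This step's reaction energy is -23.7 kcal/mol in electronic energy and -22.2 kcal/mol in free energy: a correction of +1.5 kcal/mol. The correction splits into +1.7 kcal/mol from zero-point energy and thermal enthalpy and -0.2 kcal/mol from the entropy term. Over all 17,607 computed steps in which one molecule becomes another, whatever their class, none larger than 26 non-hydrogen atoms, the corrections have +0.1 kcal/mol as their median, and four in five of them lie from -1.6 kcal/mol to +3.1 kcal/mol; where no class is known, the rule by the count of molecules adds nothing to the electronic reaction energy; keep a margin of 3.0 kcal/mol. The 192 steps counted for this class have their median correction at +1.5 kcal/mol, and four in five of the corrections lie between +0.5 kcal/mol and +2.6 kcal/mol; this step lies inside that range. On a further step of the class the estimate of the reaction energy in free energy is its electronic reaction energy plus 1.5 kcal/mol, with a margin of 1.1 kcal/mol, that range's farthest reach from its median, which covers at least four in five of the counted steps; neither margin says how accurate a reaction energy is at this level: each measures the spread of the correction; this class's margin exceeds half of its median correction (1.1 kcal/mol against 1.5 kcal/mol): four in five counted steps are corrected the same way, by anything from +0.5 kcal/mol to +2.6 kcal/mol, so the class's rule gives the sign rather than the amount. Worked on this step, the rule by the count of molecules keeps -23.7 kcal/mol; the calculation has -22.2 kcal/mol; the two lie 1.5 kcal/mol apart, inside the count's margin of 3.0 kcal/mol. The class's rule on this step: -23.7 kcal/mol plus 1.5 kcal/mol gives -22.2 kcal/mol, which is the computed value to the tenth; here the class's rule comes nearer.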